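`C[C:1](=[CH2:9])[CH-:8][N+:2](c1ccc(C#N)cc1)=[CH2:4]>>C[C:1]1=[CH:8][N:2](c2ccc(C#N)cc2)[CH2:4][CH2:9]1`

`C[C:1](=[CH2:9])[CH-:8][N+:2](c1ccc(Br)cc1)=[CH2:4]>>C[C:1]1=[CH:8][N:2](c2ccc(Br)cc2)[CH2:4][CH2:9]1`

Taken from left to right as drawn, the one reaction is a 1,5-electrocyclisation of a C-vinyl azomethine ylide and so is the other.

The single change between the two structures lies in the group on N2: 4-cyanophenyl in the 4-cyanophenyl member, 4-bromophenyl in the 4-bromophenyl member. On the left-hand side of each reaction stands an open-chain ylide. N2 carries the positive charge and a double bond to the methylene carbon C4, and its neighbour C8 carries the negative charge. C8 is bonded to C1, which bears a methyl group and a double bond to the methylene carbon C9. On the right-hand side of each reaction stands a neutral five-membered ring. Its atoms are N2, C4, C9, C1 and C8. The C4-C9 bond is new, and the ring closes through it. C1-C9 drops to a single bond, N2-C4 drops to a single bond, and C8-C1 rises to a double bond. The two formal charges are gone. On both sides the changed aryl group sits on N2, an atom whose bonds change. Its cyano group or bromine atom stands further off, on the ring carbon opposite the one bonded to N2.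

Right-hand side less left-hand side, taken between the reactant and the product, each at its lowest located minimum: that is either member's reaction energy; the level B3LYP-D3(BJ)/def2-SVP and electronic energy are common to the four reaction energies; which member has the lower, that is the more negative, reaction energy is said only for differences above 1.0 kcal/mol; the four numbers rest on the structures optimised in the gas phase.

In the gas phase the 4-cyanophenyl member shows a reaction energy of -49.7 kcal/mol, the 4-bromophenyl member one of -46.3 kcal/mol; the two differ by 3.4 kcal/mol, with the 4-cyanophenyl member the lower.

The 4-cyanophenyl member's reaction energy in a conductor-like polarizable continuum model of acetonitrile amounts to -50.7 kcal/mol, the 4-bromophenyl member's to -46.5 kcal/mol: a difference of 4.2 kcal/mol, and the 4-cyanophenyl member lies lower.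

The 4-bromophenyl member's reaction energy less the 4-cyanophenyl member's equals the energy of an exchange on paper, in which the 4-bromophenyl member's reaction runs forwards and the 4-cyanophenyl member's backwards.

The step from the gas phase to the conductor-like model of acetonitrile changes the reaction energy of the 4-cyanophenyl member by -1.0 kcal/mol and that of the 4-bromophenyl member by -0.2 kcal/mol; that takes the difference from +3.4 kcal/mol to +4.2 kcal/mol: a change of 0.8 kcal/mol.

Within the class (122 counted pairs from 78 reactions), by size, reaction energies shift by 1.8 kcal/mol in the median and differences change by 0.7 kcal/mol; eight in ten differences change by no more than 1.5 kcal/mol; 107 pairs can be ranked in the gas phase, and in the conductor-like model of acetonitrile the ranking is unchanged in 93, reversed in 1 and lost, as too close, in 13; this pair is part of that count.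

For a pair of the class that was not counted, the difference in the conductor-like model of acetonitrile can be put equal to the one in the gas phase, a rule that is off by 1.5 kcal/mol or less eight times out of ten; the lower member stays the lower in 93 of 107 pairs that can be ranked; for a single reaction energy the median shift is 1.8 kcal/mol, two times the difference's 0.7 kcal/mol or more; whether the continuum model is right in itself, these counts do not say.

In this pair the difference changes by 0.8 kcal/mol, within the rule's 1.5 kcal/mol; the 4-cyanophenyl member stays the lower member, in the gas phase and in the conductor-like model of acetonitrile.

How often such an estimate holds was counted on some computed cases of the class; for further cases it may hold less often.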